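At the reactant end of the path stand two molecules. One is the nitrile oxide `CC[C:4]#[N+:7][O-:1]`, with an ethyl group on C4; C4 is joined by a triple bond to N7, which carries a positive formal charge, and N7 is joined by a single bond to O1, which carries a negative formal charge. The other is the alkyne `COC[C:5]#[CH:8]`, with a triple bond between C5 and C8: C8 is the terminal carbon and bears one hydrogen, while C5 bears the methoxymethyl group. The reaction as drawn is `CC[C:4]#[N+:7][O-:1].COC[C:5]#[CH:8]>>CC[c:4]1[n:7][o:1][c:5](COC)[cH:8]1`. The step drawn here, read from left to right, is a 1,3-dipolar cycloaddition of a nitrile oxide to an alkyne. Reading the two sides against each other, two bonds form: C4-C8 joins the carbon of the nitrile oxide to the terminal alkyne carbon, and O1-C5 joins the oxygen of the nitrile oxide to the substituted alkyne carbon. The drawn product `CC[c:4]1[cH:8][c:5](COC)[o:1][n:7]1` contains a ring of five atoms, O1, N7, C4, C8 and C5, with the ethyl group on C4 and the methoxymethyl group on C5, and neither N7 nor O1 carries a formal charge there. C4-N7 and C8-C5, both triple on the left of the arrow, are ring bonds on the right. What remains open is how the energy and these bonds behave along the path. Energies are given in electronic energy at B3LYP-D3(BJ)/def2-SVP in the gas phase and a barrier is counted from the complex of the two partners, unless something else is named. By bond order is meant the Wiberg bond order in the IAO basis.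

Where on the path does the transition state lie? The transition state is reached at 22% of the stretch of the path in which the bonds change. How high is that point? The calculation finds a 14.6 kcal/mol barrier at B3LYP-D3(BJ)/def2-SVP in the gas phase, in electronic energy, above the complex of the two partners. Beside it stands a 17.3 kcal/mol barrier at ωB97M-V/def2-TZVP//B3LYP-D3(BJ)/def2-SVP in the gas phase, in electronic energy, above the complex of the two partners. How far have the two forming bonds travelled in bond order at that point? At the transition state the two forming bonds stand, on average, at 18% of their change in bond order; under 40% counts as early and over 60% as late, so it is early; the per cent of the stretch measures something else, the place on the way. Along the path the bonds change in one stage.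

The atoms to look at next are C4 and C8, and O1 and C5. Once 50% of the stretch of the path in which the bonds change lies behind, the electronic energy at B3LYP-D3(BJ)/def2-SVP in the gas phase has come to 0.8 kcal/mol below the complex of the two partners; C4-C8 measures 1.80 Å (bond order 0.76), O1-C5 measures 2.15 Å (0.49). C4-C8 and O1-C5 stay in view. Once 100% of that stretch lies behind, the energy has come to -63.8 kcal/mol; C4-C8 measures 1.46 Å (bond order 1.19), O1-C5 measures 1.44 Å (1.07). From the point at 100% of that stretch the energy has 13.1 kcal/mol yet to fall to the minimum at the product end of the path. The calculation gives a reaction energy of -76.9 kcal/mol at B3LYP-D3(BJ)/def2-SVP in the gas phase, in electronic energy, between the minima at the two ends of the path.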